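The ring of atoms in which the bonds change can be read from the labels of the reaction `[N-:5]=[N+:6]=[O:4].CC(=O)O[C:3]1=[CH:2]CCC1>>CC(=O)O[C@:3]12CCC[C@H:2]1[O:4][N:6]=[N:5]2`. The step drawn here, read from left to right, is a 1,3-dipolar cycloaddition of nitrous oxide to an alkene. On the left stand two molecules. Nitrous oxide is an open chain of three atoms: N6 in the middle with a formal positive charge, N5 at one end with a formal negative charge, O4 at the other end, and a double bond drawn from N6 to each end. The second molecule is a cyclopentene that carries an acetate group. C2 and C3 are the two alkene carbons of its ring; C3 holds the ester oxygen of the acetate, and C2 holds one hydrogen. On the right stands one molecule, a bicycle in which a new ring of five atoms, made of O4, N6, N5, C3 and C2, is fused to the carbocycle. Two bonds form: O4-C2 joins the oxygen end of the chain to the alkene carbon with the hydrogen, and N5-C3 joins the nitrogen end to the alkene carbon with the acetate. C2-C3 drops to a single bond, which is the bond shared by the two rings of the product. O4-N6 drops to a single bond. The formal charges on N5 and N6 are gone on the product side. C2 and C3 are stereocentres in the product, with a configuration drawn at each. The geometries, the harmonic frequencies and the energies all come from one level, B3LYP-D3(BJ)/def2-SVP in the gas phase; the class is one in which two molecules become one; each reaction energy is the difference between the separate, relaxed molecules of the two sides: what the product side has, less what the reactant side has; 298.15 K, every species an ideal gas at 1 atm. For this step the calculation gives a reaction energy of -11.8 kcal/mol in electronic energy and of 3.6 kcal/mol in free energy: its correction is +15.4 kcal/mol. Two molecules end as one, so free motion has turned into vibration: the entropy term alone comes to +13.7 kcal/mol; the remaining +1.7 kcal/mol of the correction comes from zero-point energy and thermal enthalpy. Whatever the class, over 22,021 computed steps in which two molecules become one, the largest with 28 non-hydrogen atoms, the corrections have their median at +18.1 kcal/mol; +16.1 kcal/mol to +19.7 kcal/mol holds four in five; where no class is known, add 18.1 kcal/mol to the electronic reaction energy and keep a margin of 2.0 kcal/mol. That count is mostly of cycloadditions, though, and a whole class of any kind can lie outside its margin, often at about 15 kcal/mol. For the 152 steps counted in this class alone the correction has a median of +14.3 kcal/mol and spans +13.6 kcal/mol to +15.3 kcal/mol in four cases of five; this step lies over that range. For a further step of the class: add 14.3 kcal/mol to its electronic reaction energy to obtain the one in free energy; margin 1.0 kcal/mol, that range's farthest reach from its median; neither margin says how accurate a reaction energy is at this level: each measures the spread of the correction. Here the rule by the count of molecules yields 6.3 kcal/mol and the calculation 3.6 kcal/mol: a gap of 2.7 kcal/mol, outside that rule's margin of 2.0 kcal/mol. Worked with the class's median, -11.8 kcal/mol plus 14.3 kcal/mol comes to 2.5 kcal/mol, 1.1 kcal/mol from the computed 3.6 kcal/mol, outside the class's margin of 1.0 kcal/mol; the nearer estimate is the class's. On the same geometries ωB97M-V/def2-TZVP gives this step an electronic reaction energy of -17.8 kcal/mol. In free energy that makes -2.4 kcal/mol, so the sign there depends on the level.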